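`C=[CH:6][O:8]/[C:5](N)=[CH:7]/C`

Straight off the drawing, the reacting atoms carry an amino group on C5, a methyl group on C7 and a methylene end on C6, with O8 bridging C6 and C5. The reaction as drawn: `C=[CH:6][O:8]/[C:5](N)=[CH:7]/C>>C=[CH:6][CH:7](C)[C:5](N)=[O:8]`. The steps of one class all share one pattern of changing bonds between the same elements; in this step a carbon-carbon bond forms, a carbon-oxygen bond breaks, a carbon-oxygen single bond becomes a double bond and a carbon-carbon double bond becomes a single bond; the members are steps that start from one molecule, taken from a public data set and computed anew. Membership goes by the changing bonds and by which of them share an atom, not by what else the molecule bears; the largest member has 10 non-hydrogen atoms.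

The reactant is a single open-chain molecule, a vinyl ether with no ring anywhere in it. C6 is the vinyl carbon bound to O8: it has one hydrogen and a double bond to the methylene end. C5 has no hydrogen, and its three partners are the amino nitrogen, O8 and C7. C7 has one hydrogen and its methyl group, and C5 and C7 share a carbon-carbon double bond. Through O8 and C5, the atoms C6 and C7 stand three bonds apart as drawn, and those are the two atoms that become bonded. C6-C7 forms and C6-O8 breaks. C5-O8 rises to a double bond and C5-C7 drops to a single bond. At the saddle point the reacting atoms C5, C7, C6 and O8 form a ring of four atoms. Reactant and product are isomers, one molecule on each side. The product is a primary amide: C5 now bears O8 as its carbonyl oxygen, C6 bears C7 in place of O8, and C7 is a saturated carbon with four different substituents.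

In this class one molecule passes through the saddle point; level, geometries and harmonic frequencies: B3LYP-D3(BJ)/def2-SVP; an ideal gas, 298.15 K, 1 atm; barriers count from the minimum at the reactant end of the path. Zero-point energy, thermal enthalpy and entropy all change on the way up; the first two changes, and minus the temperature times the third, make the electronic barrier a free energy of activation. In electronic energy the barrier is 52.9 kcal/mol, in free energy 51.7 kcal/mol: this step's correction comes to -1.2 kcal/mol. Over 79 counted steps of the class: a median correction of -1.8 kcal/mol, -3.5 kcal/mol to -0.3 kcal/mol for four in five; this step's correction lies inside that range. Taking 1.8 kcal/mol off the electronic barrier of each of these steps gave the one in free energy to within 1.7 kcal/mol in at least four cases in five: the margin to keep. For this step the median correction gives 51.1 kcal/mol, the computed barrier 51.7 kcal/mol: a gap of 0.6 kcal/mol, inside the margin.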